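`C/[CH:3]=[CH:5]\CO.C1CC1[C:9](=[O:7])[O:1][OH:6]`

Note to self, one saddle point at several levels. C3 and C5 are the two ends of the double bond; C3 carries a methyl group and C5 a hydroxymethyl group. In the other molecule, C9 carries a cyclopropane ring and a double bond to O7, and it is also joined to O1. O1 is joined to O6, and O6 holds H6. The whole step as drawn:

`C/[CH:3]=[CH:5]\CO.C1CC1[C:9](=[O:7])[O:1][OH:6]>>C[C@H:3]1[C@@H:5](CO)[O:6]1.C1CC1[C:9]([OH:7])=[O:1]`

The step drawn here, read from left to right, is an epoxidation of an alkene by a peracid (the Prilezhaev reaction). Reading the two sides against each other, three bonds form: C3-O6, C5-O6 and H6-O7. Two break: O6-H6 and O6-O1. As drawn, C3-C5 drops to a single bond, O1-C9 rises to a double bond and C9-O7 drops to a single bond.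

The saddle point and the minima on both sides were optimised at B3LYP-D3(BJ)/def2-SVP, and every other level here is a single point on those geometries. How high is the barrier at that level, and how far does the number differ at each of the others? Convention for these notes: the level is B3LYP-D3(BJ)/def2-SVP in the gas phase, the energies are given in electronic energy and a barrier is counted from the separated molecules, unless something else is named.

Shifts come next. Start with the level that shares its basis set with the geometry's level. Set against B3LYP-D3(BJ)/def2-SVP, B3LYP/def2-SVP//B3LYP-D3(BJ)/def2-SVP raises the barrier, counted from the separated molecules, by 5.3 kcal/mol; both barriers are in electronic energy in the gas phase. Now a level with a new functional and a new basis set. Set against B3LYP-D3(BJ)/def2-SVP, M06-2X/def2-TZVP//B3LYP-D3(BJ)/def2-SVP raises the barrier, counted from the separated molecules, by 17.7 kcal/mol; both barriers are in electronic energy in the gas phase. The level after it has a functional of its own on that same basis set. Set against B3LYP-D3(BJ)/def2-SVP, PBE0-D3(BJ)/def2-TZVP//B3LYP-D3(BJ)/def2-SVP raises the barrier, counted from the separated molecules, by 7.4 kcal/mol; both barriers are in electronic energy in the gas phase. Two levels remain, and they share one functional across two basis sets. Set against B3LYP-D3(BJ)/def2-SVP, ωB97X-D/def2-SVP//B3LYP-D3(BJ)/def2-SVP raises the barrier, counted from the separated molecules, by 10.5 kcal/mol; both barriers are in electronic energy in the gas phase. For the second of the pair, set against B3LYP-D3(BJ)/def2-SVP, ωB97X-D/def2-TZVP//B3LYP-D3(BJ)/def2-SVP raises the barrier, counted from the separated molecules, by 13.6 kcal/mol; both barriers are in electronic energy in the gas phase.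

And the barriers themselves, in the same order of levels, with the geometry's level at the head? The barrier in electronic energy above the separated molecules in the gas phase, always with the saddle point and the minima on both sides as optimised at B3LYP-D3(BJ)/def2-SVP, comes to 4.0 kcal/mol at B3LYP-D3(BJ)/def2-SVP, 9.3 kcal/mol at B3LYP/def2-SVP, 21.7 kcal/mol at M06-2X/def2-TZVP, 11.4 kcal/mol at PBE0-D3(BJ)/def2-TZVP, 14.5 kcal/mol at ωB97X-D/def2-SVP and 17.6 kcal/mol at ωB97X-D/def2-TZVP.

What separates the two sides of the drawn step? For the geometry's own level, the calculation has a reaction energy that comes to -53.1 kcal/mol in electronic energy between the separate, relaxed molecules of the two sides at B3LYP-D3(BJ)/def2-SVP in the gas phase. Next in the same order stands a reaction energy that comes to -52.9 kcal/mol in electronic energy between the separate, relaxed molecules of the two sides at B3LYP/def2-SVP//B3LYP-D3(BJ)/def2-SVP in the gas phase. Then comes a reaction energy that comes to -57.6 kcal/mol in electronic energy between the separate, relaxed molecules of the two sides at M06-2X/def2-TZVP//B3LYP-D3(BJ)/def2-SVP in the gas phase. The level after that has a reaction energy that comes to -54.9 kcal/mol in electronic energy between the separate, relaxed molecules of the two sides at PBE0-D3(BJ)/def2-TZVP//B3LYP-D3(BJ)/def2-SVP in the gas phase. The pair that shares a functional closes the notes, with a reaction energy that comes to -58.5 kcal/mol in electronic energy between the separate, relaxed molecules of the two sides at ωB97X-D/def2-SVP//B3LYP-D3(BJ)/def2-SVP in the gas phase and a reaction energy that comes to -55.0 kcal/mol in electronic energy between the separate, relaxed molecules of the two sides at ωB97X-D/def2-TZVP//B3LYP-D3(BJ)/def2-SVP in the gas phase.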